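Read as drawn, `CS(=O)(=O)[N:1]=[N+:5]=[N-:9].CS(=O)(=O)[C:8](C)=[CH2:4]>>CS(=O)(=O)[N:1]1[N:5]=[N:9][CH2:4][C@:8]1(C)S(C)(=O)=O` has a methylsulfonyl group on N1 of the azide, and C8 of the alkene bears a methyl group beside a second methylsulfonyl group, while C4 at the other end is a methylene. N5 and N9 complete the azide chain. As drawn, from left to right, this step is a 1,3-dipolar cycloaddition of an azide to an alkene. N1-C8 and N9-C4 form, and the product ring holds N1, N5, N9, C4 and C8, five atoms in all.

The forecaster reasoned that a sulfonyl group on each partner would make azide and alkene both electron-poor and electronically mismatched. It reasoned that neither partner would give a strong orbital boost. It also expected a cost at the forming N1-C8 bond as the sulfonyl group on N1 came close to the quaternary centre at C8. Both effects should push the barrier up. The forecaster reasoned that trading a carbon-carbon pi bond and one nitrogen-nitrogen pi bond for two new sigma bonds in a ring would be downhill. It thought that the quaternary carbon, the adjacent sulfonyl groups and the lost conjugation between alkene and sulfonyl group would trim the gain.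

Here the level is ωB97M-V/def2-TZVP//B3LYP-D3(BJ)/def2-SVP in the gas phase, energies are told in electronic energy and a barrier is measured from the separated molecules, save where something else is named. At the saddle point the reacting atoms form a ring of five atoms. The calculation gives a 17.1 kcal/mol barrier in electronic energy above the separated molecules at ωB97M-V/def2-TZVP//B3LYP-D3(BJ)/def2-SVP in the gas phase. The blind forecast of 28.0 kcal/mol for the barrier in electronic energy above the separated molecules at ωB97M-V/def2-TZVP//B3LYP-D3(BJ)/def2-SVP in the gas phase came out 10.9 kcal/mol too high.

That barrier can be quoted in other kinds of energy for the same structures. Zero-point energy enters first, with an 18.3 kcal/mol barrier in electronic energy with zero-point energy above the separated molecules at ωB97M-V/def2-TZVP//B3LYP-D3(BJ)/def2-SVP in the gas phase. Then comes a 17.7 kcal/mol barrier in enthalpy above the separated molecules at ωB97M-V/def2-TZVP//B3LYP-D3(BJ)/def2-SVP in the gas phase. Free energy brings a 32.6 kcal/mol barrier in free energy (harmonic, 1 atm) above the separated molecules at ωB97M-V/def2-TZVP//B3LYP-D3(BJ)/def2-SVP in the gas phase. The other standard state gives a 30.7 kcal/mol barrier in free energy (harmonic, 1 M) above the separated molecules at ωB97M-V/def2-TZVP//B3LYP-D3(BJ)/def2-SVP in the gas phase. The treatment of low modes after Grimme places each vibration's entropy between that of a harmonic oscillator and that of a free rotor, closer to the rotor the softer the vibration, while zero-point energy and enthalpy stay harmonic. This treatment yields a 32.8 kcal/mol barrier in free energy (low modes after Grimme, 1 atm) above the separated molecules at ωB97M-V/def2-TZVP//B3LYP-D3(BJ)/def2-SVP in the gas phase. Its counterpart at the other standard state is a 31.0 kcal/mol barrier in free energy (low modes after Grimme, 1 M) above the separated molecules at ωB97M-V/def2-TZVP//B3LYP-D3(BJ)/def2-SVP in the gas phase.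

The functional and basis set can be exchanged as well. Keeping the structures of the saddle point and of the minima on both sides as B3LYP-D3(BJ)/def2-SVP gave them, the barrier in electronic energy above the separated molecules in the gas phase is 6.1 kcal/mol at B3LYP-D3(BJ)/def2-SVP, 18.6 kcal/mol at B3LYP/6-31G(d), 13.4 kcal/mol at M06-2X/6-311+G(d,p) and 17.1 kcal/mol at ωB97M-V/def2-TZVP. Taking two of these levels in turn, with B3LYP-D3(BJ)/def2-SVP as the reference, B3LYP/6-31G(d)//B3LYP-D3(BJ)/def2-SVP gives a barrier, counted from the separated molecules, that is 12.5 kcal/mol higher, in electronic energy in the gas phase. Likewise, with B3LYP-D3(BJ)/def2-SVP as the reference, M06-2X/6-311+G(d,p)//B3LYP-D3(BJ)/def2-SVP gives a barrier, counted from the separated molecules, that is 7.3 kcal/mol higher, in electronic energy in the gas phase.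

Beyond the saddle point lies the triazoline ring of the product. The step shows a -19.1 kcal/mol reaction energy in electronic energy between the minima at the two ends of the path at ωB97M-V/def2-TZVP//B3LYP-D3(BJ)/def2-SVP in the gas phase. The geometry's own level gives a -15.3 kcal/mol reaction energy in electronic energy between the minima at the two ends of the path at B3LYP-D3(BJ)/def2-SVP in the gas phase. The calculation also yields a -27.7 kcal/mol reaction energy in electronic energy between the separate, relaxed molecules of the two sides at ωB97M-V/def2-TZVP//B3LYP-D3(BJ)/def2-SVP in the gas phase. The blind forecast of -26.0 kcal/mol for the reaction energy in electronic energy between the separate, relaxed molecules of the two sides at ωB97M-V/def2-TZVP//B3LYP-D3(BJ)/def2-SVP in the gas phase came out 1.7 kcal/mol too high, which counts as a hit.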